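`O[CH:2]=[O:4].O=[C:5]1[O:6][CH:10]1[OH:8]`

Four bonds have to be made or broken, C2-C5, O4-H8, C5-C10 and O8-H8, in `O[CH:2]=[O:4].O=[C:5]1[O:6][CH:10]1[OH:8]>>O=[C:5]([O:6][CH:10]=[O:8])[CH:2](O)[OH:4]`. A carbon-carbon bond forms, a hydrogen-oxygen bond forms, a carbon-carbon bond breaks, a hydrogen-oxygen bond breaks, a carbon-oxygen single bond becomes a double bond and a carbon-oxygen double bond becomes a single bond: this pattern the step shares with the other members of its class, steps that start from two molecules, all from a public data set, all recomputed at one level. Membership goes by the changing bonds and by which of them share an atom, not by what else the molecules bear; the largest member has 10 non-hydrogen atoms.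

One partner is formic acid, in which C2 bears a hydrogen, a hydroxyl group and the doubly bonded O4. The other partner is a lactone whose three-membered ring holds C5, O6 and C10. C5 is the carbonyl carbon of that ring, and C10 bears a hydrogen and the hydroxyl group O8-H8. Both partners are neutral as drawn. C2-C5 forms between the formic acid carbon and the ring carbonyl carbon, and C2-O4 drops to a single bond. O8-H8 breaks and O4-H8 forms, and C10-O8 rises to a double bond. C5-C10 breaks, which opens the ring. The product is an open chain in which O6 bridges two carbonyl carbons, C5 and C10. C10 now bears a hydrogen, O6 and the doubly bonded O8, as a formate group. C5 bears its carbonyl oxygen, O6 and C2, and C2 bears a hydrogen, the hydroxyl group of the formic acid and the new hydroxyl group O4-H8.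

Measured from the separated molecules, the two barriers share one level, B3LYP-D3(BJ)/def2-SVP, which also gave geometries and harmonic frequencies; each gas counts as ideal, 1 atm, 298.15 K; in this class two molecules meet at the saddle point. Three terms lead from the electronic barrier to the free energy of activation: zero-point energy, thermal enthalpy, and minus the temperature times the entropy, each as a change. For this step the calculation gives 32.8 kcal/mol in electronic energy and 44.3 kcal/mol in free energy: its correction is +11.5 kcal/mol. +12.8 kcal/mol is the entropy term by itself: where two molecules moved and turned freely, one unit does so at the saddle point, and the rest has become vibration. The class is counted over 109 steps: their median correction is +10.8 kcal/mol, and four in five of them fall between +9.4 kcal/mol and +12.7 kcal/mol; the step told here lies inside that range. The rule to carry over: electronic barrier plus 10.8 kcal/mol gives the barrier in free energy, within 1.9 kcal/mol for at least four in five counted steps. This step's own sum, 43.6 kcal/mol, misses the computed 44.3 kcal/mol by 0.7 kcal/mol: inside the margin.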